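`COc1ccc([C:2](C)(C)[C:8](=[O:5])[N-:9][Cl:7])cc1`

Start with the atoms in the drawing. N9 carries a formal negative charge and a chlorine atom, Cl7, and it is bonded to the carbonyl carbon C8, which holds O5. On the other side of C8 stands C2, a carbon with two methyl groups and a benzene ring that bears a methoxy group. C2 has no hydrogen on it.

The whole change, as drawn, is `COc1ccc([C:2](C)(C)[C:8](=[O:5])[N-:9][Cl:7])cc1>>COc1ccc([C:2](C)(C)[N:9]=[C:8]=[O:5])cc1.[Cl-:7]`. The step drawn here, read from left to right, is a Hofmann rearrangement of an N-haloamide anion to an isocyanate and a halide ion.

Which bonds have to change? Setting the two sides against each other, C2-N9 forms, C2-C8 breaks and N9-Cl7 breaks, and C8-N9 rises to a double bond. The carbon C2, with its methyl groups and its ring, moves from C8 to N9, and Cl7 leaves as a chloride ion that carries the negative charge.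

That leaves the energy of this change open. How high is its saddle point? From which starting point is that height counted? What happens to the number when the level of theory changes, and what happens when the medium changes?

The height needs a convention before it can be given: here the level is ωB97M-V/def2-TZVP//B3LYP-D3(BJ)/ma-def2-SVP (with p functions on hydrogen) in a conductor-like polarizable continuum model of water, energies are told in electronic energy and a barrier is measured from the reactant at its lowest located minimum, save where something else is named; the geometries were optimised in that medium too. For this step the calculation finds a 20.8 kcal/mol barrier above the reactant at its lowest located minimum, in electronic energy at ωB97M-V/def2-TZVP//B3LYP-D3(BJ)/ma-def2-SVP (with p functions on hydrogen) in a conductor-like polarizable continuum model of water.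

Where can the count begin? One anion enters the step, so no pair of partners has to be brought together. The reactant's lowest minimum is one starting point, and the minimum at the reactant end of the path is a second. From that second one, the calculation arrives at a 20.8 kcal/mol barrier above the minimum at the reactant end of the path, in electronic energy at ωB97M-V/def2-TZVP//B3LYP-D3(BJ)/ma-def2-SVP (with p functions on hydrogen) in a conductor-like polarizable continuum model of water.

What does the level of theory do, with the structures left untouched? In the calculation, with the saddle point and the minima on both sides kept as optimised at B3LYP-D3(BJ)/ma-def2-SVP (with p functions on hydrogen), the barrier in electronic energy above the reactant at its lowest located minimum in a conductor-like polarizable continuum model of water comes to 11.5 kcal/mol at B3LYP-D3(BJ)/ma-def2-SVP (with p functions on hydrogen), 12.8 kcal/mol at B3LYP-D3(BJ)/def2-TZVP, 20.7 kcal/mol at M06-2X/def2-TZVP and 20.8 kcal/mol at ωB97M-V/def2-TZVP.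

And what does the surrounding medium do to the barrier? Three media can be compared, each on its own. For the first, going from the gas phase to a conductor-like polarizable continuum model of dichloromethane at B3LYP-D3(BJ)/ma-def2-SVP (with p functions on hydrogen), both on the geometries optimised in a conductor-like polarizable continuum model of water, in electronic energy, lowers the barrier, counted from the reactant at its lowest located minimum, by 4.4 kcal/mol. For the second, going from the gas phase to a conductor-like polarizable continuum model of acetonitrile at B3LYP-D3(BJ)/ma-def2-SVP (with p functions on hydrogen), both on the geometries optimised in a conductor-like polarizable continuum model of water, in electronic energy, lowers the barrier, counted from the reactant at its lowest located minimum, by 5.2 kcal/mol. For the third, going from the gas phase to a conductor-like polarizable continuum model of water at B3LYP-D3(BJ)/ma-def2-SVP (with p functions on hydrogen), both on the geometries optimised in a conductor-like polarizable continuum model of water, in electronic energy, lowers the barrier, counted from the reactant at its lowest located minimum, by 5.3 kcal/mol.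

Where does the step lead, once N9 is joined to C2 and Cl7 has gone?

The step has a reaction energy of -41.2 kcal/mol between the minima at the two ends of the path, in electronic energy at ωB97M-V/def2-TZVP//B3LYP-D3(BJ)/ma-def2-SVP (with p functions on hydrogen) in a conductor-like polarizable continuum model of water. The step has a reaction energy of -49.0 kcal/mol between the minima at the two ends of the path, in electronic energy at B3LYP-D3(BJ)/ma-def2-SVP (with p functions on hydrogen) in a conductor-like polarizable continuum model of water.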